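The ring of `CS[c:6]1[cH:3][cH:9][cH:7]o1` has five atoms, one of them oxygen. That oxygen joins C6 and C7. C6 carries a methylthio group, C7 a hydrogen. The partner `C[N:4]=[O:5]` has a methyl group on N4, which is doubly bonded to O5.

Which bonds change? C7-N4 forms and C6-O5 forms. C9-C3 rises to a double bond, and N4-O5 drops to a single bond. The reacting atoms form a ring of six atoms at the saddle point, which is endo. The product is the bicycle `CS[C@@]12C=C[C@@H](O1)N(C)O2`, with the former ring oxygen as a bridge.

What would one expect from the structures alone? The forecaster reasoned that the furan should be a reluctant diene, and that the bridged product should be costly to build. It reasoned that the nitrogen-oxygen double bond is weak, so the two new single bonds should repay a good deal. The forecaster thought the sulfur lone pair should make the ring a better nucleophile. A low barrier and a mildly downhill reaction were expected.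

How high is the barrier? As a convention, barriers are counted from the separated molecules; unless something else is named they are given in electronic energy, in the gas phase, at ωB97M-V/def2-TZVP//B3LYP-D3(BJ)/def2-SVP. The saddle point has a barrier in electronic energy above the separated molecules at ωB97M-V/def2-TZVP//B3LYP-D3(BJ)/def2-SVP in the gas phase that comes to 15.2 kcal/mol. Against this number, the blind forecast of 12.5 kcal/mol for the barrier in electronic energy above the separated molecules at ωB97M-V/def2-TZVP//B3LYP-D3(BJ)/def2-SVP in the gas phase came out 2.7 kcal/mol too low. The product side shows a reaction energy of -6.0 kcal/mol in electronic energy between the separate, relaxed molecules of the two sides at ωB97M-V/def2-TZVP//B3LYP-D3(BJ)/def2-SVP in the gas phase. The blind forecast of -9.0 kcal/mol for the reaction energy in electronic energy between the separate, relaxed molecules of the two sides at ωB97M-V/def2-TZVP//B3LYP-D3(BJ)/def2-SVP in the gas phase came out 3.0 kcal/mol too low.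

What does the kind of energy do? Next stands a barrier in electronic energy with zero-point energy above the separated molecules at ωB97M-V/def2-TZVP//B3LYP-D3(BJ)/def2-SVP in the gas phase that comes to 17.6 kcal/mol, and then a barrier in enthalpy above the separated molecules at ωB97M-V/def2-TZVP//B3LYP-D3(BJ)/def2-SVP in the gas phase that comes to 16.3 kcal/mol. The same saddle point has a barrier in free energy (harmonic, 1 atm) above the separated molecules at ωB97M-V/def2-TZVP//B3LYP-D3(BJ)/def2-SVP in the gas phase that comes to 31.6 kcal/mol.

In the treatment of low modes after Grimme, the entropy of each vibration lies between that of a harmonic oscillator and that of a free rotor, closer to the rotor the softer the vibration, while zero-point energy and enthalpy stay harmonic. With it comes a barrier in free energy (low modes after Grimme, 1 atm) above the separated molecules at ωB97M-V/def2-TZVP//B3LYP-D3(BJ)/def2-SVP in the gas phase that comes to 31.4 kcal/mol. With the other standard state there is a barrier in free energy (low modes after Grimme, 1 M) above the separated molecules at ωB97M-V/def2-TZVP//B3LYP-D3(BJ)/def2-SVP in the gas phase that comes to 29.5 kcal/mol.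

What do other levels give? On fixed geometries, with the saddle point and the minima on both sides kept as optimised at B3LYP-D3(BJ)/def2-SVP, the barrier in electronic energy above the separated molecules in the gas phase comes to 9.1 kcal/mol at B3LYP-D3(BJ)/def2-SVP, 14.0 kcal/mol at M06-2X/6-311+G(d,p), 15.0 kcal/mol at ωB97X-D/6-311+G(d,p), 12.9 kcal/mol at ωB97X-D/def2-SVP and 15.2 kcal/mol at ωB97M-V/def2-TZVP.

And a solvent model? For acetonitrile, going from the gas phase to the SMD (solvation model based on density) continuum model of acetonitrile at B3LYP-D3(BJ)/def2-SVP, in electronic energy, moves the barrier, counted from the separated molecules, by 0.7 kcal/mol, which counts as about the same. For toluene, going from the gas phase to the SMD (solvation model based on density) continuum model of toluene at B3LYP-D3(BJ)/def2-SVP, in electronic energy, moves the barrier, counted from the separated molecules, by 0.3 kcal/mol, which counts as about the same.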